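Which bonds change in the step `O=[c:2]1[o:5][c:9](-c2ccccc2)[n:4][n:7]1C(F)(F)F>>O=[C:2]=[O:5].FC(F)(F)[N-:7][N+:4]#[C:9]c1ccccc1`, and what can be said of its barrier and of the barrier on a next step of the same class?

In the reactant `O=[c:2]1[o:5][c:9](-c2ccccc2)[n:4][n:7]1C(F)(F)F`, a phenyl group stands on C9, a trifluoromethyl group stands on N7, and C2 carries a carbonyl oxygen outside the ring. The step drawn here, read from left to right, is a loss of carbon dioxide from a 1,3,4-oxadiazol-2(3H)-one to a nitrile imine.

The ring of the reactant has five atoms, in the order C2, O5, C9, N4, N7. C2 is bonded to three heteroatoms and carries no carbon substituent: the carbonyl oxygen, O5 and N7. C9 is bonded to O5, to N4 and to the phenyl group. N4 carries no substituent and is bonded to C9 and N7 alone. N7 is bonded to N4, to C2 and to the carbon of the trifluoromethyl group.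

Two ring bonds are cut: C9-O5 breaks, and N7-C2 breaks. This divides the ring into two fragments, one holding C2 and O5 with the carbonyl oxygen, the other holding C9, N4 and N7. No bond forms between atoms that are unbonded in the reactant. The remaining changes are in bond order. C2-O5, single in the ring, rises to a double bond, and C2 now bears two double bonds to oxygen in `O=C=O`. C9-N4, drawn double in the ring, rises to a triple bond in the open chain `FC(F)(F)[N-:7][N+:4]#[C:9]c1ccccc1`, where N4 bears a formal positive charge and N7 a formal negative charge. The phenyl group, the trifluoromethyl group and the nitrogen-nitrogen bond are drawn on both sides of the arrow.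

Counted from the reactant at its lowest located minimum: electronic energies, gas phase, geometries from B3LYP-D3(BJ)/def2-SVP throughout. This step's barrier is 49.6 kcal/mol at B3LYP/def2-SVP and 49.6 kcal/mol at B3LYP-D3(BJ)/def2-SVP: it moves by 0.0 kcal/mol. In its class, 35 steps computed alike, the same change comes to +0.1 kcal/mol in the median and to between -0.1 kcal/mol and +0.2 kcal/mol in eight of ten: this step lies inside that span. A small median move, +0.1 kcal/mol: on a next step of this class computed alike allow for 0.2 kcal/mol around the barrier at B3LYP/def2-SVP with the median added: so near the sum came to the barrier at B3LYP-D3(BJ)/def2-SVP in eight of ten or more of these steps. Tried on this step: 49.7 kcal/mol expected, 49.6 kcal/mol found at B3LYP-D3(BJ)/def2-SVP: off by 0.1 kcal/mol, inside the allowance.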